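`CC/[CH:5]=[N+:4](/C)[O-:7].CCS(=O)(=O)[C:3]#[N:9]`

Note to self on what "the barrier" means for one saddle point. C5 carries an ethyl group and a hydrogen and is double-bonded to N4. N4 carries a methyl group and O7, with a formal plus charge on N4 and a formal minus charge on O7. In the other partner, C3 carries the ethylsulfonyl group and is triple-bonded to N9. The reaction as drawn: `CC/[CH:5]=[N+:4](/C)[O-:7].CCS(=O)(=O)[C:3]#[N:9]>>CCS(=O)(=O)[C:3]1=[N:9][C@H:5](CC)[N:4](C)[O:7]1`.

The step drawn here, read from left to right, is a 1,3-dipolar cycloaddition of a nitrone to a cyano group.

C5-N9 and O7-C3 form in this step, C5-N4 drops to a single bond, and N9-C3 drops to a double bond. At the transition state the reacting atoms form a ring of five atoms. The product is a ring of five atoms as well.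

So there is one saddle point between these structures. How high is it? In which kind of energy? Counted from where?

Convention for these notes: unless the sentence names something else, read every energy as electronic energy at ωB97M-V/def2-TZVP on geometries from B3LYP-D3(BJ)/def2-SVP in the gas phase and every barrier as measured from the separated molecules. In the calculation the step carries a 4.2 kcal/mol barrier at ωB97M-V/def2-TZVP//B3LYP-D3(BJ)/def2-SVP in the gas phase, in electronic energy, above the separated molecules.

Now the kinds of energy in turn, keeping the separated molecules as the zero. With zero-point energy included, the step has a 5.6 kcal/mol barrier at ωB97M-V/def2-TZVP//B3LYP-D3(BJ)/def2-SVP in the gas phase, in electronic energy with zero-point energy, above the separated molecules. Enthalpy gives a 5.0 kcal/mol barrier at ωB97M-V/def2-TZVP//B3LYP-D3(BJ)/def2-SVP in the gas phase, in enthalpy, above the separated molecules. Next comes free energy, with an 18.4 kcal/mol barrier at ωB97M-V/def2-TZVP//B3LYP-D3(BJ)/def2-SVP in the gas phase, in free energy (harmonic, 1 atm), above the separated molecules.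

The low modes need a word of their own. In Grimme's treatment each vibration's entropy lies between that of a harmonic oscillator and that of a free rotor, the softer the vibration the closer to the rotor, while zero-point energy and enthalpy stay harmonic. This treatment gives a 19.5 kcal/mol barrier at ωB97M-V/def2-TZVP//B3LYP-D3(BJ)/def2-SVP in the gas phase, in free energy (low modes after Grimme, 1 atm), above the separated molecules.

The standard state is the remaining switch. The harmonic route then shows a 16.5 kcal/mol barrier at ωB97M-V/def2-TZVP//B3LYP-D3(BJ)/def2-SVP in the gas phase, in free energy (harmonic, 1 M), above the separated molecules. The route through Grimme's low modes shows a 17.6 kcal/mol barrier at ωB97M-V/def2-TZVP//B3LYP-D3(BJ)/def2-SVP in the gas phase, in free energy (low modes after Grimme, 1 M), above the separated molecules.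

Now the zero. The two partners can also start from the complex that they form. Taking that complex as the zero, the step has a 15.8 kcal/mol barrier at ωB97M-V/def2-TZVP//B3LYP-D3(BJ)/def2-SVP in the gas phase, in electronic energy, above the complex of the two partners. Free energy from that complex brings a 17.9 kcal/mol barrier at ωB97M-V/def2-TZVP//B3LYP-D3(BJ)/def2-SVP in the gas phase, in free energy (low modes after Grimme, 1 M), above the complex of the two partners.

How far apart do the two zeros lie? Counted from the complex of the two partners the barrier in electronic energy at B3LYP-D3(BJ)/def2-SVP in the gas phase is 15.7 kcal/mol higher than counted from the separated molecules. One caution: in a basis of this size each partner borrows the other's basis functions once the two are close, which lowers the complex and the transition state by a few kcal/mol against the separated molecules (basis-set superposition).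

Where does the step lead?

The step has a -20.8 kcal/mol reaction energy at ωB97M-V/def2-TZVP//B3LYP-D3(BJ)/def2-SVP in the gas phase, in electronic energy, between the minima at the two ends of the path.

It also has a -16.9 kcal/mol reaction energy at B3LYP-D3(BJ)/def2-SVP in the gas phase, in electronic energy, between the minima at the two ends of the path.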